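How high is the barrier of this step, and how long are the two changing bonds at its transition state?

Let us begin with what the forecaster could see, and what it could not. It had the two structures and the list of bonds that change, and it had no number from the calculation. Here is the step as drawn: `[C@@H]([C@H]1[C@H](c2ccc(cc2[C@H](O1)CCO)C)C)(C)[C:4](=[CH2:6])[O:9][CH2:1][CH:2]=[CH2:7]>>[CH2:7]([CH2:6][C:4](=[O:9])[C@@H](C)[C@H]1[C@@H](C)c2ccc(C)cc2[C@@H](CCO)O1)[CH:2]=[CH2:1]`.

The step is a Claisen shift of an allyl enol ether.

Read the drawing atom by atom. In the reactant O9 links C4 to C1, C4 carries the methylene carbon C6 through a double bond, and C2 carries the methylene carbon C7 through a double bond. In the product C7-C6 forms and C1-O9 breaks. C4-C6 turns into a single bond, O9-C4 becomes a double bond, C2-C1 becomes a double bond, and C7-C2 becomes a single bond. The aromatic ring, the ether ring and the hydroxyethyl chain appear unchanged on both sides.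

The forecaster reasoned that the allyl part carried no substituent of note. It judged the branched alkyl group on C4 to be the one group that counted. It expected this group to stabilise the growing carbonyl character. The barrier should then lie slightly under that of the unsubstituted parent. The forecaster pictured a somewhat dissociative transition state, with bond breaking ahead of bond making. It expected C1-O9 to be strongly stretched there and C7-C6 to remain long. It reasoned that the group on C4 would push the structure slightly toward the dissociative side.

Now for the calculation. Behind both energies and geometries stands a neural network potential, OrbMol v2. For everything below, the measure is gas-phase electronic energy, from the path's first minimum, save where noted.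

The step as a whole has a -18.2 kcal/mol reaction energy, between the two end minima. You asked about the height, and the computation yields a 32.2 kcal/mol barrier. The blind forecast of 28.0 kcal/mol for the barrier lies 4.2 kcal/mol under the calculated value. A single initial conformer underlies the barrier.

Next, look at the bonds in the saddle point. The bond orders are Wiberg's, taken from GFN2-xTB. The two bonds drawn as forming and breaking show a C7-C6 bond order of 0.34 in the transition state and a C1-O9 bond order of 0.48. In the reactant C4-C6 and C7-C2 are drawn double, while O9-C4 and C2-C1 are drawn single. Those two double bonds carry a C4-C6 bond order of 1.49 at the transition state and a C7-C2 bond order of 1.55. The two single ones carry an O9-C4 bond order of 1.35 and a C2-C1 bond order of 1.35.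

That brings us to the lengths you asked about. For the new carbon-carbon bond, the optimised structures show C7-C6 measuring 1.54 Å at the path's product end and C7-C6 at 2.21 Å in the transition structure. The guess of 2.30 Å for C7-C6 is 0.09 Å longer than the calculated value.

The carbon-oxygen bond that breaks appears with C1-O9 of length 1.42 Å at the reactant end of the path and C1-O9 at 1.86 Å at the saddle point. The guess of 1.97 Å for C1-O9 is 0.11 Å longer than the calculated value. The potential imitates ωB97M-V with def2-TZVPD. To agree with DFT on like steps, the energy of the saddle point was lowered by three tenths of a kcal/mol.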